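In `C[C:7](=O)[O:8]/[CH:3]=[N:9]/C1OCCO1>>C[C:7](=O)[N:9](C1OCCO1)[CH:3]=[O:8]`, which bonds have to be made and broken around N9, C7 and O8?

The step drawn here, read from left to right, is a Mumm rearrangement. The bond to make is N9-C7, and the bond to break is O8-C7. Take the left side. An acetyl group, with C7 as its carbonyl carbon and a methyl group on that carbon, is joined through O8 to C3. C3 carries one hydrogen and is double-bonded to N9. The other neighbour of N9 is a ring carbon. The ring is a five-membered dioxolane: that carbon lies between the two ring oxygens, and two methylene carbons complete the ring.

Now take the right side, which is an imide. C7 passes from O8 to N9, and N9 has three neighbours, each joined by a single bond: C7 of the acetyl group, C3 and the ring carbon. C3-O8 rises to a double bond, and C3-N9 drops to a single bond. C3 is now a formyl carbon, with O8 as its carbonyl oxygen.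

The comparison is of electronic energies in the gas phase; reaction energies are differences between the reactant and the product, each at its lowest located minimum; the geometries come from B3LYP-D3(BJ)/def2-SVP and stay the same at both levels. This step's reaction energy reads -15.4 kcal/mol at B3LYP-D3(BJ)/def2-SVP and -11.9 kcal/mol at ωB97M-V/def2-TZVP: a shift of +3.5 kcal/mol. Among the 147 steps counted for this class, the median shift is +2.3 kcal/mol and eight of ten fall between +1.5 kcal/mol and +3.1 kcal/mol; among those counted, this step lies over that span. For a further step of this class, its reaction energy at B3LYP-D3(BJ)/def2-SVP plus 2.3 kcal/mol stands for the one at ωB97M-V/def2-TZVP, give or take 0.8 kcal/mol, that span's farthest reach from its median; the margin tells how well the one level can stand in for the other in this class, not how accurate either is. On this step: -15.4 kcal/mol plus 2.3 kcal/mol gives -13.1 kcal/mol; the value computed at ωB97M-V/def2-TZVP is -11.9 kcal/mol, a gap of 1.2 kcal/mol, outside the margin.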